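Start with what sits on the atoms that will react. In the diazomethane `[CH2:1]=[N+:4]=[N-:7]`, the carbon end C1 carries two hydrogens, the middle nitrogen N4 bears a formal plus charge, and the end nitrogen N7 bears a formal minus charge and no other group. In the alkyne `Fc1ccc([C:5]#[CH:3])cc1`, the end carbon C3 of the triple bond carries one hydrogen, and the inner carbon C5 carries a fluorophenyl ring, with the fluorine on the ring carbon opposite the one joined to C5. The two molecules join end to end, and two new bonds form. The carbon end of the diazo unit attaches to the hydrogen-bearing alkyne carbon: C1-C3 forms. The end nitrogen attaches to the aryl-bearing alkyne carbon: N7-C5 forms. In the same step, C1-N4 drops to a single bond and C3-C5 drops from a triple to a double bond. New in `Fc1ccc([C:5]2=[CH:3][CH2:1][N:4]=[N:7]2)cc1` is a ring of five atoms with no formal charge on either nitrogen: C1 now bears two hydrogens, C3 and N4, while C5 bears the aryl ring, C3 and N7.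
For this reaction's class there is a card (the numbers of one class's reactions, counted together), made from 48 reactions that we computed ourselves; as drawn, each is a 1,3-dipolar cycloaddition of a diazo compound to an alkyne; without exception they pair a diazo compound with a terminal alkyne; the card takes, of each reaction, the path that bonds the substituted carbon of the alkyne to the nitrogen end of the dipole. From member to member of the card the group on the diazo carbon and the group on the triple bond change; as drawn they differ in nothing else. Measured from the separated molecules, every barrier here is an electronic energy at ωB97M-V/def2-TZVP//B3LYP-D3(BJ)/def2-SVP in the gas phase. With 15.1 kcal/mol as their median, eight of ten of the card's barriers fall between 11.1 kcal/mol and 18.4 kcal/mol. Estimating each member by the median of all the others gives a mean absolute error of 2.2 kcal/mol, and 44% of the members come out within two kcal/mol. The estimate for this reaction is 15.1 kcal/mol: the median of the members beside it. The calculation on this reaction itself puts the barrier at 17.1 kcal/mol. Against the card's middle eight tenths this barrier lies inside the span. By 2.0 kcal/mol the estimate is too low: a miss about as large as the card's mean error, 2.2 kcal/mol. At the saddle point, the card has C1-C3 between 2.15 Å and 2.25 Å in eight of ten reactions and estimates 2.21 Å; calculated: 2.17 Å; the card has N7-C5 between 2.30 Å and 2.54 Å in eight of ten reactions and estimates 2.38 Å; calculated: 2.52 Å.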